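Look at what sits on the reacting atoms before you think about anything else. In `[CH2:4]=[C:9](/[CH:3]=[CH:7]/C)OC` a methoxy group stands on C9, right next to the methylene end C4, and a methyl group stands on the other end, C7. In `[CH:8]#[C:2]C(C)=O` an acetyl group stands on C2, while C8 carries only a hydrogen. Here is the step as drawn: `CO[C:9](=[CH2:4])/[CH:3]=[CH:7]/C.CC(=O)[C:2]#[CH:8]>>CO[C:9]1=[CH:3][C@H:7](C)[CH:8]=[C:2](C(C)=O)[CH2:4]1`.

What has to change? Two bonds form, C4-C2 and C7-C8, and a six-membered ring closes in the product. C9-C3 rises to a double bond, while C4-C9 and C3-C7 drop to single bonds and C2-C8 drops from a triple to a double bond. The step drawn here, read from left to right, is a Diels-Alder reaction with an alkyne as the dienophile. Turning an acyl group about its bond to the alkyne carbon can give more than one saddle point, and only one of them is given here, so its barrier is not shown to be the lowest; in a check of twelve reactions of ester and ketone alkynes (b3lyp-d3bj with def2-svp, three starts each, one group turned) two or three were found, the next about as high as the lowest on ten.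

How high should the barrier be, judging from the structures alone? The forecaster reasoned that the methoxy group would lower the barrier noticeably. An alkyne should be a poorer partner than an alkene, and the methyl group on C7 should add hindrance, so the forecaster concluded that the barrier would be held up. And the energy of the whole step? The forecaster thought that using up a pi bond of the alkyne would make the step strongly exothermic, more so than with an alkene. It expected the conjugation lost within the diene to temper this slightly.

Now let us turn to the calculation. Energies are given in electronic energy at ωB97M-V/def2-TZVP//B3LYP-D3(BJ)/def2-SVP in the gas phase and a barrier is counted from the separated molecules, unless something else is named. The saddle point of this step carries a 20.6 kcal/mol barrier at ωB97M-V/def2-TZVP//B3LYP-D3(BJ)/def2-SVP in the gas phase, in electronic energy, above the separated molecules. The blind forecast of 19.0 kcal/mol for the barrier in electronic energy above the separated molecules at ωB97M-V/def2-TZVP//B3LYP-D3(BJ)/def2-SVP in the gas phase lies 1.6 kcal/mol under the calculated value and counts as a hit.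

But is that the only number you may call the barrier? Walk with me through the kinds of energy, one at a time. Take the zero-point energy first, and you reach a 21.7 kcal/mol barrier at ωB97M-V/def2-TZVP//B3LYP-D3(BJ)/def2-SVP in the gas phase, in electronic energy with zero-point energy, above the separated molecules. Enthalpy is the next kind, with a 21.1 kcal/mol barrier at ωB97M-V/def2-TZVP//B3LYP-D3(BJ)/def2-SVP in the gas phase, in enthalpy, above the separated molecules. Free energy comes after that, and you read a 34.6 kcal/mol barrier at ωB97M-V/def2-TZVP//B3LYP-D3(BJ)/def2-SVP in the gas phase, in free energy (harmonic, 1 atm), above the separated molecules. Treat the low modes separately, and the same saddle point stands at a 35.3 kcal/mol barrier at ωB97M-V/def2-TZVP//B3LYP-D3(BJ)/def2-SVP in the gas phase, in free energy (low modes after Grimme, 1 atm), above the separated molecules.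

One more choice remains, and that is the standard state. The standard state is the reference condition at which every species is taken to stand when its free energy is quoted, and for dissolved molecules that reference is a fixed concentration. Change the reference from pressure to concentration, and you get a 32.7 kcal/mol barrier at ωB97M-V/def2-TZVP//B3LYP-D3(BJ)/def2-SVP in the gas phase, in free energy (harmonic, 1 M), above the separated molecules. Treat the low modes on that same reference, and you arrive at a 33.4 kcal/mol barrier at ωB97M-V/def2-TZVP//B3LYP-D3(BJ)/def2-SVP in the gas phase, in free energy (low modes after Grimme, 1 M), above the separated molecules.

From where do you count? Every barrier so far starts at the separated molecules. Move the zero, and you find a 23.6 kcal/mol barrier at ωB97M-V/def2-TZVP//B3LYP-D3(BJ)/def2-SVP in the gas phase, in electronic energy, above the complex of the two partners. With the complex as zero again, the free-energy version is a 25.9 kcal/mol barrier at ωB97M-V/def2-TZVP//B3LYP-D3(BJ)/def2-SVP in the gas phase, in free energy (low modes after Grimme, 1 M), above the complex of the two partners.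

Where does the step lead? The step ends on a -60.5 kcal/mol reaction energy at ωB97M-V/def2-TZVP//B3LYP-D3(BJ)/def2-SVP in the gas phase, in electronic energy, between the minima at the two ends of the path. The path also has a -61.3 kcal/mol reaction energy at B3LYP-D3(BJ)/def2-SVP in the gas phase, in electronic energy, between the minima at the two ends of the path. The step shows a -67.5 kcal/mol reaction energy at ωB97M-V/def2-TZVP//B3LYP-D3(BJ)/def2-SVP in the gas phase, in electronic energy, between the separate, relaxed molecules of the two sides. The blind forecast of -42.0 kcal/mol for the reaction energy in electronic energy between the separate, relaxed molecules of the two sides at ωB97M-V/def2-TZVP//B3LYP-D3(BJ)/def2-SVP in the gas phase lies 25.5 kcal/mol over the calculated value.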